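For the step `CC(C)(C)[C@@H:5]1[C:8](=O)[CH:1]=[C:6]1Cl>>CC(C)(C)/[CH:5]=[C:6](/Cl)[CH:1]=[C:8]=O`, how high is the barrier, and what does the transition state look like?

The forecaster could see the structures, the bonds that change, the level, the medium and the question; it could see no number of the calculation. The reactant is a four-membered ring. Its ring atoms are C5, C8, C1 and C6. C8 carries the carbonyl oxygen, C5 carries a hydrogen and the tert-butyl group, C6 carries the chlorine, and C1 and C6 share the ring double bond. Going to the drawn product, C8-C5 breaks, C8-C1 rises to a double bond, C6-C5 rises to a double bond, and C1-C6 drops to a single bond. As drawn, from left to right, this step is an electrocyclic ring opening of a cyclobutenone to a vinylketene.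

The forecaster assumed that the unsubstituted cyclobutenone would be a fair starting point for the barrier. It reasoned that the tert-butyl group should ease the departure of C5 from C8. It argued that the chlorine should also help, through its lone pairs and through its pull on the breaking bond. The forecaster concluded that the barrier should lie somewhat under that of the unsubstituted ring. For the geometry, the forecaster pictured a stretched C8-C5 bond at the transition state, of the size it assumed for openings of this type. The forecaster reasoned that the open, conjugated ketene would gain and that the lost sigma bond would cost, so that the opening should be roughly thermoneutral. It inferred that the transition state should therefore sit centrally on the path.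

Now the energies. Unless something else is named, an energy here is an enthalpy at ωB97M-V/def2-TZVP on geometries from B3LYP-D3(BJ)/def2-SVP in the gas phase, and a barrier is counted from the reactant at its lowest located minimum. For the step as a whole, the calculation gives a reaction energy of 2.5 kcal/mol in enthalpy between the separate, relaxed molecules of the two sides at ωB97M-V/def2-TZVP//B3LYP-D3(BJ)/def2-SVP in the gas phase. The ring opening itself faces a 29.9 kcal/mol barrier in enthalpy above the reactant at its lowest located minimum at ωB97M-V/def2-TZVP//B3LYP-D3(BJ)/def2-SVP in the gas phase. The blind forecast of 26.0 kcal/mol for the barrier in enthalpy above the reactant at its lowest located minimum at ωB97M-V/def2-TZVP//B3LYP-D3(BJ)/def2-SVP in the gas phase lies 3.9 kcal/mol under the calculated value.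

Next comes the geometry of C8-C5. The optimised reactant has C8-C5 measuring 1.57 Å at the reactant end of the path, and the saddle point has C8-C5 measuring 2.17 Å at the transition state. The forecast of 2.10 Å for C8-C5 is 0.07 Å shorter than the calculated value and counts as a hit.

That leaves the character of the transition state. Charges are IAO charges and bond orders are Wiberg bond orders in the IAO basis, at B3LYP-D3(BJ)/def2-SVP. In the calculation, along the path the bonds change in one stage. The saddle point has a C8-C5 bond order of 0.38 at the transition state. Around the rest of the chain the saddle point has a C8-C1 bond order of 1.35, a C6-C5 bond order of 1.34 and a C1-C6 bond order of 1.36. C8-C5 has made 61% of its change in bond order. The blind forecast that the transition state would be central does not hold: this is a late transition state.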